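`FC(F)[C:2]1=[CH:10][C:9](=[O:6])[C:3](=[O:7])[O:8]1`

Look first at what stays the same. Both reactants are built on one five-membered ring. Walk round it from O8 to C2, on to C10, then to C9, then to C3 and back to O8. C9 carries O6, and C3 carries O7. In both reactions two bonds break in the same step, O8-C3 and C3-C9, and C3 leaves with O7 as carbon monoxide. What remains is an open chain with a ketone at C2 and a ketene end at C9.

What changes? One group, the one on C2. In `[O:6]=[C:9]1[CH:10]=[C:2](C(F)F)[O:8][C:3]1=[O:7]` it is difluoromethyl, and in `COC(OC)[C:2]1=[CH:10][C:9](=[O:6])[C:3](=[O:7])[O:8]1` it is dimethoxymethyl. Where does that put it relative to the reacting atoms? No bond to C2 forms or breaks as drawn. Even so, O8-C2 rises to a double bond and C10-C2 drops to a single bond, while C9-C10 rises to a double bond and C3-O7 to a triple bond. You can see, then, that the group sits on an atom inside the reacting ring, directly bonded to O8, an end of a breaking bond.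

Two questions are open. What does this one change do to the barrier? And what does it do at the transition state and to the energy of the whole step?

Begin with the barrier. Energies are given in electronic energy at ωB97M-V/def2-TZVP//B3LYP-D3(BJ)/def2-SVP in the gas phase, unless something else is named, and a barrier is counted from the reactant at its lowest located minimum. In the calculation, from the difluoromethyl member to the dimethoxymethyl member the barrier in electronic energy above the reactant at its lowest located minimum at ωB97M-V/def2-TZVP//B3LYP-D3(BJ)/def2-SVP in the gas phase goes up by 2.3 kcal/mol, from 24.6 kcal/mol to 26.9 kcal/mol.

Now go to each transition state. Bond orders are Wiberg bond orders in the IAO basis and charges are IAO charges, at B3LYP-D3(BJ)/def2-SVP. C2 is bonded to O8. The next bonds to ask about are therefore O8-C3 and then C3-C9. Which has come further in the difluoromethyl member? The optimised structure answers plainly: at the transition state of the difluoromethyl member, C3-C9 is less advanced than O8-C3. And with the dimethoxymethyl group on C2? Here, O8-C3 is further along than C3-C9 at the transition state of the dimethoxymethyl member. Where on the path do these saddle points stand? The computed answer is that the transition state is late in both members. What about progress, charges and evenness? The two members are about the same in the mean share of their change in bond order that the two breaking bonds have made, the charge on O8, the charge on C3, the charge on C9 and the synchronicity, all at the transition state.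

Where does each reaction end? For the separated products, the reaction energy in electronic energy between the separate, relaxed molecules of the two sides at ωB97M-V/def2-TZVP//B3LYP-D3(BJ)/def2-SVP in the gas phase for the dimethoxymethyl member, 11.4 kcal/mol, is higher than that for the difluoromethyl member, 9.9 kcal/mol. Finally, judge for yourself how far the effect hangs on the method: the barrier in electronic energy above the reactant at its lowest located minimum at B3LYP-D3(BJ)/def2-SVP in the gas phase for the dimethoxymethyl member, 25.7 kcal/mol, is higher than that for the difluoromethyl member, 23.9 kcal/mol.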